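The groups on the reacting atoms can be read straight off the drawing: `C[N-:5][N+:4]#[C:2]C(F)(F)F.CC(C)[C:7]#[CH:3]>>CC(C)[c:7]1[c:2](C(F)(F)F)[n:4][n:5](C)[cH:3]1`. The step drawn here, read from left to right, is a 1,3-dipolar cycloaddition of a nitrile imine to an alkyne.

In `C[N-:5][N+:4]#[C:2]C(F)(F)F` the reacting atoms form a chain that runs C2, N4, N5. C2 carries a trifluoromethyl group and no hydrogen. N4 stands in the middle of the chain, has no substituent of its own and bears the formal plus charge. N5 carries a methyl group and bears the formal minus charge. In `[CH:3]#[C:7]C(C)C` the triple bond joins C7 and C3, with the alkyne at the end of the molecule: C7 carries an isopropyl group, and C3 carries a hydrogen atom.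

Two bonds form between the molecules, C2-C7 and N5-C3. The carbon with the trifluoromethyl group is thus joined to the carbon with the isopropyl group, and the nitrogen with the methyl group is joined to the carbon with the hydrogen. At the transition state C2, N4, N5, C3 and C7 form a ring of five atoms. C2-N4 drops from a triple to a double bond when the ring of the product is drawn with alternating bonds. C7-C3 drops from a triple to a double bond in the same drawing.

What is new in the product is a neutral five-membered ring, made of three atoms from the nitrile imine and two from the alkyne, with both formal charges gone. All four substituents stay on their original atoms.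

Gas phase, electronic energies, barriers from the separated molecules; the geometries come from B3LYP-D3(BJ)/def2-SVP. This step's barrier is 3.5 kcal/mol at B3LYP-D3(BJ)/def2-SVP and 7.5 kcal/mol at B3LYP-D3(BJ)/def2-TZVP: it moves by +4.0 kcal/mol. Over 103 steps of the class, computed alike, that change has a median of +2.5 kcal/mol; its middle eight tenths run from +2.0 kcal/mol to +3.6 kcal/mol: this step lies over the upper end of that span. In eight of ten or more of these steps the class's median, added to the barrier at B3LYP-D3(BJ)/def2-SVP, gave the barrier at B3LYP-D3(BJ)/def2-TZVP to within 1.1 kcal/mol: on a next step of the class computed alike allow for that much. On this step itself 3.5 kcal/mol with the median added gives 6.0 kcal/mol, 1.5 kcal/mol from the 7.5 kcal/mol at B3LYP-D3(BJ)/def2-TZVP: outside that allowance.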